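`CCC[C@H:6]1[CH2:7][O:9][C:1]1=O`

C6 carries a propyl chain and one hydrogen, and it is a stereocentre. It is bonded to C1, the carbonyl carbon. C7, its other neighbour in the ring, is a methylene group with no further substituent, and it holds the ring oxygen O9. C6, C7, O9 and C1 make up a four-membered ring, and C1 also bears the exocyclic carbonyl oxygen. The reactant `CCC[C@H:6]1[CH2:7][O:9][C:1]1=O` is a cyclic ester.

What has to happen to it? Two bonds break: C6-C1 and C7-O9. C6-C7 rises to a double bond, which gives the alkene `[CH2:7]=[CH:6]CCC` with the propyl chain still on C6. O9-C1 rises to a double bond, which gives carbon dioxide, `O=[C:1]=[O:9]`, with C1 at its centre. Two molecules now stand where one stood.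

How high is the saddle point between these two sides, and how far does that number differ from one level to the next? Both questions are open. The level is B3LYP-D3(BJ)/def2-SVP in the gas phase and the energies are given in electronic energy, unless something else is named; a barrier is counted from the reactant at its lowest located minimum. The saddle point and the minima on both sides were optimised at B3LYP-D3(BJ)/def2-SVP, and every other level is a single point on those geometries.

What does leaving the geometry's own level do to the barrier? The first level to take changes the basis set alone. Set against B3LYP-D3(BJ)/def2-SVP, B3LYP-D3(BJ)/def2-TZVP//B3LYP-D3(BJ)/def2-SVP lowers the barrier, counted from the reactant at its lowest located minimum, by 3.0 kcal/mol, both in electronic energy in the gas phase. The second changes the functional and keeps the basis set. Set against B3LYP-D3(BJ)/def2-SVP, PBE0-D3(BJ)/def2-SVP//B3LYP-D3(BJ)/def2-SVP raises the barrier, counted from the reactant at its lowest located minimum, by 4.8 kcal/mol, both in electronic energy in the gas phase. The third changes both functional and basis set. Set against B3LYP-D3(BJ)/def2-SVP, ωB97X-D/def2-TZVP//B3LYP-D3(BJ)/def2-SVP raises the barrier, counted from the reactant at its lowest located minimum, by 3.8 kcal/mol, both in electronic energy in the gas phase.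

With the shifts settled, how high is the barrier itself at each of these levels? With the saddle point and the minima on both sides kept as optimised at B3LYP-D3(BJ)/def2-SVP, the barrier in electronic energy above the reactant at its lowest located minimum in the gas phase comes to 40.7 kcal/mol at B3LYP-D3(BJ)/def2-SVP, 37.7 kcal/mol at B3LYP-D3(BJ)/def2-TZVP, 45.5 kcal/mol at PBE0-D3(BJ)/def2-SVP and 44.5 kcal/mol at ωB97X-D/def2-TZVP.

What remains is the energy between the two sides, with the cyclic ester on one and the alkene and carbon dioxide on the other. The two sides stand apart by a reaction energy in electronic energy between the separate, relaxed molecules of the two sides at B3LYP-D3(BJ)/def2-SVP in the gas phase that comes to -9.8 kcal/mol. For the next level the calculation arrives at a reaction energy in electronic energy between the separate, relaxed molecules of the two sides at B3LYP-D3(BJ)/def2-TZVP//B3LYP-D3(BJ)/def2-SVP in the gas phase that comes to -15.2 kcal/mol. Then comes a reaction energy in electronic energy between the separate, relaxed molecules of the two sides at PBE0-D3(BJ)/def2-SVP//B3LYP-D3(BJ)/def2-SVP in the gas phase that comes to -2.9 kcal/mol, and the final level has a reaction energy in electronic energy between the separate, relaxed molecules of the two sides at ωB97X-D/def2-TZVP//B3LYP-D3(BJ)/def2-SVP in the gas phase that comes to -10.7 kcal/mol.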